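How much does the barrier of the step `N/[C:5](O)=[C:3](\N)C[C:7](=O)[OH:6]>>N[C:5](O)([OH:6])[C:3]1(N)C[C:7]1=O` depend on the kind of calculation, and what do I allow for on a next step of its kind? Sorted by what happens to the bonds, this step stands with steps that start from one molecule, from a public data set, recomputed alike, in which likewise a carbon-carbon bond forms, a carbon-oxygen bond forms, a carbon-oxygen bond breaks and a carbon-carbon double bond becomes a single bond. For the class it counts which bonds change and which of them share an atom, nothing else in the molecule; no member has more than 10 non-hydrogen atoms. Start with what has to be made: the new bonds are C7-C3 and C5-O6. What has to be broken is C7-O6, and C5-C3 drops to a single bond. The reactant is an open chain of four carbons. At one end stands C5, which carries an amino group and a hydroxyl group and is doubly bonded to C3. C3 carries another amino group and a methylene group, and that methylene group links it to C7. C7 is the carbon of a carboxylic acid group: it bears a carbonyl oxygen and the hydroxyl group whose oxygen is O6. The hydroxyl group passes from C7 at one end of the chain to C5 at the other. At the saddle point the reacting atoms form a ring of four atoms: C3, C5, O6 and C7. The product holds a new three-membered ring of C3, the methylene carbon and C7, and C7 now bears its carbonyl oxygen as its one substituent. Outside that ring, C5 hangs on C3 and now bears two hydroxyl groups beside its amino group. Geometries from B3LYP-D3(BJ)/def2-SVP; on them electronic energies in the gas phase, barriers from the minimum at the reactant end of the path. Between M06-2X/def2-TZVP and ωB97M-V/def2-TZVP this step's barrier moves by -2.7 kcal/mol: from 76.7 kcal/mol to 74.0 kcal/mol. The class's own record, 125 steps computed alike: a median move of -2.7 kcal/mol, eight of ten from -3.8 kcal/mol to -1.8 kcal/mol: this step lies inside that span. The barrier at ωB97M-V/def2-TZVP of a next step computed alike is estimated by its barrier at M06-2X/def2-TZVP with the class's median added, give or take 1.1 kcal/mol: the sum lay that near in eight of ten or more of the steps counted. Taken as it is, this step's barrier at M06-2X/def2-TZVP misses the one at ωB97M-V/def2-TZVP by 2.7 kcal/mol; adding the median gives 74.0 kcal/mol and leaves 0.0 kcal/mol: within the allowance. This step is itself among the 125 steps counted.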